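`Fc1ccc([C:3]#[N+:5][CH2-:2])cc1.C/[CH:9]=[CH:7]\OC(F)(F)F`

Before I plan any ring closure, I look at what hangs on the reacting atoms. On one molecule, C3 carries a fluorophenyl ring and is bonded to N5, which bears the formal positive charge. N5 is bonded in turn to C2, a methylene end with the formal negative charge. On the other molecule, the two alkene carbons each carry one group: C9 has a methyl group and C7 has a trifluoromethoxy group, attached through its oxygen. The step as drawn is `Fc1ccc([C:3]#[N+:5][CH2-:2])cc1.C/[CH:9]=[CH:7]\OC(F)(F)F>>C[C@H:9]1[C:3](c2ccc(F)cc2)=[N:5][CH2:2][C@H:7]1OC(F)(F)F`.

As drawn, from left to right, this step is a 1,3-dipolar cycloaddition of a nitrile ylide to an alkene.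

Two bonds form, C3-C9 and C2-C7, and C9-C7 drops to a single bond. The product is a five-membered ring with a carbon-nitrogen double bond in it. The fluorophenyl ring, the methyl group and the trifluoromethoxy group all stay on as substituents, and the drawing marks C9 and C7 as stereocentres.

That gives me the map of the step, and three plain questions remain. How high is the barrier at the saddle point? What happens to that figure when the method changes and the atoms stay exactly where they are? And where does the step end up?

A barrier quoted without its conditions is no use to me, so the conditions come first: unless something else is named, an energy here is an electronic energy at ωB97M-V/def2-TZVP on geometries from B3LYP-D3(BJ)/def2-SVP in the gas phase and a barrier is counted from the separated molecules. The saddle point of this cycloaddition comes with an 8.1 kcal/mol barrier at ωB97M-V/def2-TZVP//B3LYP-D3(BJ)/def2-SVP in the gas phase, in electronic energy, above the separated molecules.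

Now for the second question. Same atoms, same positions, and the method is the one thing changed from one figure to the next. Level after level on the same structures (the saddle point and the minima on both sides, from B3LYP-D3(BJ)/def2-SVP), the barrier in electronic energy above the separated molecules in the gas phase reads 5.0 kcal/mol at B3LYP-D3(BJ)/def2-SVP, 11.5 kcal/mol at B3LYP/6-31G(d), 3.5 kcal/mol at B3LYP-D3(BJ)/6-31G(d), 9.5 kcal/mol at ωB97X-D/def2-TZVP and 8.1 kcal/mol at ωB97M-V/def2-TZVP.

The structures came from one method, and that method serves as my yardstick for three of the others. Set against B3LYP-D3(BJ)/def2-SVP, B3LYP/6-31G(d)//B3LYP-D3(BJ)/def2-SVP raises the barrier, counted from the separated molecules, by 6.5 kcal/mol; both barriers are in electronic energy in the gas phase. For the second comparison, set against B3LYP-D3(BJ)/def2-SVP, B3LYP-D3(BJ)/6-31G(d)//B3LYP-D3(BJ)/def2-SVP lowers the barrier, counted from the separated molecules, by 1.5 kcal/mol; both barriers are in electronic energy in the gas phase. For the third, set against B3LYP-D3(BJ)/def2-SVP, ωB97X-D/def2-TZVP//B3LYP-D3(BJ)/def2-SVP raises the barrier, counted from the separated molecules, by 4.5 kcal/mol; both barriers are in electronic energy in the gas phase.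

That leaves the far end of the path, with both new bonds in place and the ring closed. The step has a reaction energy of -63.3 kcal/mol at B3LYP-D3(BJ)/def2-SVP in the gas phase, in electronic energy, between the minima at the two ends of the path. The ring closure shows a reaction energy of -71.8 kcal/mol at ωB97M-V/def2-TZVP//B3LYP-D3(BJ)/def2-SVP in the gas phase, in electronic energy, between the minima at the two ends of the path.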